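Start with what hangs on the atoms that matter in `CN(C)C(=O)[CH:6]=[N+:8]=[N-:1].COC(=O)[C:9]#[C:7]C(F)(F)F>>COC(=O)[C:9]1=[C:7](C(F)(F)F)[N:1]=[N:8][C@H:6]1C(=O)N(C)C`. The diazo compound, `CN(C)C(=O)[CH:6]=[N+:8]=[N-:1]`, has a short chain of three atoms at its working end: C6, N8 and N1. C6 carries one hydrogen and the carbonyl carbon of a dimethylamide group. N8, in the middle of the chain, has the formal positive charge. N1, at the end, has the formal negative charge and nothing else attached. The alkyne, `COC(=O)[C:9]#[C:7]C(F)(F)F`, has its triple bond between C9 and C7. C9 carries the carbonyl carbon of a methyl ester group, and C7 carries a trifluoromethyl group. Neither alkyne carbon has a hydrogen on it.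

As drawn, from left to right, this step is a 1,3-dipolar cycloaddition of a diazo compound to an alkyne.

The drawing pairs the two ends of the chain with the two ends of the triple bond. Two bonds form, C6-C9 and N1-C7. The carbon with the amide group is now tied to the carbon with the ester group, and the end nitrogen is tied to the carbon with the trifluoromethyl group. In the same step C6-N8 drops to a single bond, and C9-C7 goes from a triple bond to a double bond. What comes out is a five-membered ring with two adjacent nitrogens, neither of them charged as drawn. The ester and the trifluoromethyl group sit on the ring's carbon-carbon double bond, and C6 is now a ring carbon with its hydrogen and amide group, drawn with a defined configuration.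

Counted from the separated molecules: electronic energies, gas phase, geometries from B3LYP-D3(BJ)/def2-SVP throughout. This step's barrier reads 5.6 kcal/mol at B3LYP-D3(BJ)/def2-SVP and 10.2 kcal/mol at B3LYP-D3(BJ)/def2-TZVP, a move by +4.6 kcal/mol. Eight of ten of the 226 steps of its class computed alike show a move between +1.8 kcal/mol and +4.6 kcal/mol, with a median of +2.8 kcal/mol: this step lies at the upper edge of that span. For a next step of this class computed alike: add the class's median to the barrier at B3LYP-D3(BJ)/def2-SVP and allow for 1.8 kcal/mol: so near the sum came to the barrier at B3LYP-D3(BJ)/def2-TZVP in eight of ten or more of these steps. Tried on this step: 8.4 kcal/mol expected, 10.2 kcal/mol found at B3LYP-D3(BJ)/def2-TZVP: off by 1.8 kcal/mol, inside the allowance.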